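Which bonds have to be made and broken in `[N-:5]=[N+:2]=[O:6].COC(=O)c1ccc([C:9]#[C:3]C)cc1>>COC(=O)c1ccc(-[c:9]2[n:5][n:2][o:6][c:3]2C)cc1`, and what is each molecule on its side of the arrow?

Two bonds have to be made: O6-C3 and N5-C9. No pair of atoms joined on the left stands apart on the right, so no bond is broken outright. As drawn, from left to right, this step is a 1,3-dipolar cycloaddition of nitrous oxide to an alkyne. Take the left side one molecule at a time. Nitrous oxide is a chain of three atoms with N2 in the middle and N5 and O6 at its ends. As drawn, N5 carries a formal negative charge, N2 a formal positive charge and O6 none, and double bonds join N2 to each end. The alkyne is a methyl benzoate with a propynyl group para to the ester group. Its triple bond C3-C9 has two unlike ends: C9 stands on the benzene ring, and C3 carries a methyl group. The right side is a single molecule with no formal charges, an aromatic oxadiazole: a five-membered ring that runs O6, N2, N5, C9, C3 and back to O6. The methyl group on C3 stands next to O6, and the benzene ring on C9 stands next to N5. C3-C9, drawn triple on the left, is a ring bond on the right. N2-N5 and O6-N2, each drawn double on the left, are ring bonds on the right as well.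

All energies are electronic energies in the gas phase; a reaction energy is the difference between the separate, relaxed molecules of the two sides; the geometries come from B3LYP-D3(BJ)/def2-SVP and stay the same at both levels. This step's reaction energy reads -41.6 kcal/mol at M06-2X/def2-TZVP and -45.3 kcal/mol at ωB97M-V/def2-TZVP; that is a shift of -3.7 kcal/mol. Over 119 counted steps of this class, shifts run from -3.9 kcal/mol to -3.0 kcal/mol in eight cases of ten, with a median of -3.3 kcal/mol; this step is among those counted and lies inside that span. For a further step of this class, take 3.3 kcal/mol off the value at M06-2X/def2-TZVP, and the result estimates that step's reaction energy at ωB97M-V/def2-TZVP, give or take 0.6 kcal/mol (how far that span reaches from its median); such a margin covers the move from one level to the other and says nothing of the error left at the second. For this step the rule yields -41.6 kcal/mol less 3.3 kcal/mol, that is -44.9 kcal/mol; the value computed at ωB97M-V/def2-TZVP is -45.3 kcal/mol; the difference, 0.4 kcal/mol, is inside the margin; the rule aside, 3.7 kcal/mol separates the value at M06-2X/def2-TZVP from the value at ωB97M-V/def2-TZVP.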